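Look at the reaction of the isopropyl member as drawn: `CC(C)[N:8]=[N+:4]=[N-:3].C/[CH:5]=[CH:9]/OC(F)(F)F>>CC(C)[N:8]1[N:4]=[N:3][C@@H:5](C)[C@@H:9]1OC(F)(F)F`. What sits on the reacting atoms? On the azide, N8 carries the isopropyl group, while N3 carries no group at all. On the other partner, `C/[CH:5]=[CH:9]/OC(F)(F)F`, C5 carries a methyl group and C9 carries the trifluoromethoxy group through its oxygen.

What has to happen? Two bonds form, N8-C9 and N3-C5, and the product `CC(C)[N:8]1[N:4]=[N:3][C@@H:5](C)[C@@H:9]1OC(F)(F)F` holds a ring of five atoms: N8, N4, N3, C5 and C9. C9-C5 drops to a single bond, and N8-N4 drops to a single bond too.

What changes from member to member? Only the group on N8. Beside the isopropyl azide you have three others: the ethyl azide `CC[N:8]=[N+:4]=[N-:3]`, the methoxymethyl azide `COC[N:8]=[N+:4]=[N-:3]` and the allyl azide `C=CC[N:8]=[N+:4]=[N-:3]`. You can sort them by what stands next to the carbon on N8. Isopropyl and ethyl are saturated carbon groups, methoxymethyl has an oxygen there, and allyl has a carbon-carbon double bond there.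

What would you predict from these drawings alone? The forecaster reasoned that only the group on N8 would matter. It expected that a withdrawing group on the azide would lower its accepting orbital and speed the reaction. It reasoned that a donating group would do the opposite. The forecaster judged that the oxygen of the methoxymethyl group would pull hardest, so that member should have the lowest barrier. The allyl member should come next, and the ethyl member should lie a little above it. The isopropyl group should donate the most and hinder the approach to N8, so its barrier should be the highest.

Now to the calculation. Unless the sentence names something else, read every energy as electronic energy at ωB97M-V/def2-TZVP on geometries from B3LYP-D3(BJ)/def2-SVP in the gas phase and every barrier as measured from the separated molecules. The blind forecast that the barriers would rise in the order the methoxymethyl member, the allyl member, the ethyl member and the isopropyl member stays open: the calculation does not settle it: in rising order of the barrier in electronic energy above the separated molecules at ωB97M-V/def2-TZVP//B3LYP-D3(BJ)/def2-SVP in the gas phase: the ethyl member, 21.8 kcal/mol, and the allyl member, 22.1 kcal/mol, and the isopropyl member, 22.1 kcal/mol, and the methoxymethyl member, 22.8 kcal/mol, about the same. Across the four, the calculation spans a range of 1.0 kcal/mol between the lowest and the highest value of the barrier in electronic energy above the separated molecules at ωB97M-V/def2-TZVP//B3LYP-D3(BJ)/def2-SVP in the gas phase in the series.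

Does the reaction energy change from member to member as well? Start with a reaction energy of -35.7 kcal/mol in electronic energy between the separate, relaxed molecules of the two sides at ωB97M-V/def2-TZVP//B3LYP-D3(BJ)/def2-SVP in the gas phase for the isopropyl member. Beside it stands a reaction energy of -36.9 kcal/mol in electronic energy between the separate, relaxed molecules of the two sides at ωB97M-V/def2-TZVP//B3LYP-D3(BJ)/def2-SVP in the gas phase for the ethyl member. Then comes a reaction energy of -36.6 kcal/mol in electronic energy between the separate, relaxed molecules of the two sides at ωB97M-V/def2-TZVP//B3LYP-D3(BJ)/def2-SVP in the gas phase for the methoxymethyl member. You can set next to these a reaction energy of -35.5 kcal/mol in electronic energy between the separate, relaxed molecules of the two sides at ωB97M-V/def2-TZVP//B3LYP-D3(BJ)/def2-SVP in the gas phase for the allyl member.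

And the two forming bonds at the transition state? N8-C9 at the transition state of the isopropyl member, 2.13 Å, and N3-C5, 2.12 Å, are about the same. N8-C9 at the transition state of the ethyl member, 2.14 Å, and N3-C5, 2.12 Å, are about the same. N3-C5 at the transition state of the methoxymethyl member, 2.10 Å, is shorter than N8-C9, 2.15 Å. N8-C9 at the transition state of the allyl member, 2.14 Å, and N3-C5, 2.13 Å, are about the same.

How evenly do those two bonds change? The bond orders are of Wiberg's kind, in the IAO basis, at B3LYP-D3(BJ)/def2-SVP. The calculation assigns a synchronicity of 0.90 at the transition state of the isopropyl member and a synchronicity of 0.90 at the transition state of the ethyl member. For the other two it yields a synchronicity of 0.88 at the transition state of the methoxymethyl member and a synchronicity of 0.91 at the transition state of the allyl member.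

How far have the bonds come at that point? On average the two forming bonds stand at 35% of their change in bond order at the transition state of the isopropyl member, and on average the two forming bonds stand at 34% of their change in bond order at the transition state of the ethyl member. On average the two forming bonds stand at 34% of their change in bond order at the transition state of the methoxymethyl member, and on average the two forming bonds stand at 34% of their change in bond order at the transition state of the allyl member. Where on the path does that put the saddle point? The transition state is early in all four members.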